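`C1CC([N+:6]([CH-:4][CH:2]=[CH2:7])=[CH2:1])C1`

What is the barrier of this step in two kinds of calculation, and what do I allow for on a next step of its class?

A good question, and we take it from the drawing. Nitrogen N6 bears a cyclobutyl ring, a methylene end C1 and the carbon C4, and C4 in turn bears the vinyl group made up of C2 and C7: `C1CC([N+:6]([CH-:4][CH:2]=[CH2:7])=[CH2:1])C1>>C1CC([N:6]2[CH:4]=[CH:2][CH2:7][CH2:1]2)C1`. The step drawn here, read from left to right, is a 1,5-electrocyclisation of a C-vinyl azomethine ylide.

Look at the left side atom by atom. N6 carries the formal positive charge and is joined by a double bond to C1, a carbon with two hydrogens. C4 carries the formal negative charge and one hydrogen, and it stands between N6 and C2. C2 bears one hydrogen and is joined by a double bond to C7, the methylene end of the vinyl group. The cyclobutyl ring is joined to N6 through one ring carbon, and its four ring bonds stay as drawn on both sides.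

The reacting atoms therefore run in a chain, C1, N6, C4, C2, C7, with a methylene carbon at each end. Those two ends are the atoms that meet: C1-C7 forms, and it is the one new bond of the step. Three other bonds change their drawn order. C4-C2 rises to a double bond. N6-C1 drops to a single bond, and C2-C7 drops to a single bond as well.

The product `[CH:2]1=[CH:4][N:6](C2CCC2)[CH2:1][CH2:7]1` holds a new five-membered ring of N6, C4, C2, C7 and C1, and both formal charges are gone. C1 and C7 each bear two hydrogens in that ring, and the neutral nitrogen N6 keeps the cyclobutyl ring.

The geometries come from B3LYP-D3(BJ)/def2-SVP; the barriers, electronic energies in the gas phase, count from the reactant at its lowest located minimum. This step's barrier is 11.1 kcal/mol at B3LYP/def2-SVP and 10.5 kcal/mol at B3LYP-D3(BJ)/def2-SVP: it moves by -0.6 kcal/mol. Over 93 steps of the class, computed alike, that change has a median of -0.5 kcal/mol; its middle eight tenths run from -1.0 kcal/mol to +0.1 kcal/mol: this step lies inside that span. A small median move, -0.5 kcal/mol: what counts on a next step of this class computed alike is the allowance, 0.6 kcal/mol around the barrier at B3LYP/def2-SVP with the median added: it held in eight of ten or more of these steps. On this step itself 11.1 kcal/mol with the median added gives 10.6 kcal/mol, 0.1 kcal/mol from the 10.5 kcal/mol at B3LYP-D3(BJ)/def2-SVP: within that allowance; without the median added the miss is 0.6 kcal/mol; this step is one of the 93 steps counted.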